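In `CO[C:2](=[O:6])[N-:8][N+:4]#[C:3]C[Si](C)(C)C>>CO[c:2]1[o:6][c:3](C[Si](C)(C)C)[n:4][n:8]1`, the bond that has to be made is C3-O6, and no pair of atoms comes apart. As drawn, from left to right, this step is a ring closure of an N-acyl nitrile imine to a 1,3,4-oxadiazole. The ring closes through the carbonyl oxygen of the alkoxycarbonyl group on nitrogen, not through that group's alkoxy oxygen. The reactant is an open chain with two formal charges, negative on N8 and positive on N4. N4 is joined to N8 and, by a triple bond, to C3, which carries the trimethylsilylmethyl group. N8 is bonded to C2, and C2 carries the methoxy group and a double bond to O6. The chain C3, N4, N8, C2, O6 has the two partners of the new bond at its ends. C2-O6 drops to a single bond. N8-C2 rises to a double bond. C3-N4, drawn triple in the reactant, is drawn double in the product, and both formal charges are gone. New in the neutral product is a five-membered ring in which O6 bridges C2 and C3, with N4 and N8 as its two neighbouring nitrogens. On geometries from B3LYP-D3(BJ)/def2-SVP throughout: electronic energies in the gas phase, with barriers from the reactant at its lowest located minimum. 11.2 kcal/mol at B3LYP-D3(BJ)/def2-SVP, 8.7 kcal/mol at ωB97M-V/def2-TZVP: this step's barrier moves by -2.5 kcal/mol between the two. The class's own record, 102 steps computed alike: a median move of -1.7 kcal/mol, eight of ten from -2.3 kcal/mol to -1.4 kcal/mol: this step lies under the lower end of that span. An estimate for a next step of the class computed alike: its barrier at B3LYP-D3(BJ)/def2-SVP and the class's median on top, 0.6 kcal/mol either way, for the barrier at ωB97M-V/def2-TZVP; eight of ten or more of the counted steps bear that out. This step's own barriers, 11.2 kcal/mol at B3LYP-D3(BJ)/def2-SVP and 8.7 kcal/mol at ωB97M-V/def2-TZVP, differ by 2.5 kcal/mol; the sum with the median, 9.5 kcal/mol, is 0.8 kcal/mol off, outside the allowance. The 102 steps counted do not include this step.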